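Which bonds change in this nickel alkyl complex as it passes to its alkene hydride? `[Ni:6]([CH2:5][CH2:1]c1cc(S(N2[C@@H](CCC2)COC)(=O)=O)cc2c1NC(C2=O)=O)([Cl:3])<-[P:2](C(C)(C)C)(C(C)(C)C)C>>[NiH:6]<-1(<-[P:2](C)(C(C)(C)C)C(C)(C)C)(<-[CH2:5]=[CH:1]1c1cc(S(N2[C@H](COC)CCC2)(=O)=O)cc2c1NC(=O)C2=O)[Cl:3]`. As drawn, Ni6-H1 forms while C1-H1 breaks; C1 joins Ni6 as part of the bound alkene. The step is a beta-hydride elimination at nickel. What sits on the metal? The ligands on Ni6 at the start include di-tert-butylmethylphosphine and chloride. The neural network potential OrbMol v2 gave the coordinates and energies. Carbon C5 is bonded to Ni6 and to C1, and C1 also carries an aryl group, an isatin ring with a sulfonyl group that leads on to a pyrrolidine with a methoxymethyl arm. At the start H1 and C1 are held by Ni6 in an agostic contact that is not drawn. This is a single step of the cycle, from a complex treated as formed. At the start C5 stands across Ni6 from P2, at the end the former H1 from Cl3; rearranged forms were left out.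

The forecaster was given the structures, the type of step, the method and a remark on the start, but no number. The forecaster judged the start primed for the step: H1 already leaned on Ni6, the metal only had to shift that contact, and a short slide of H1 from C1 onto Ni6 promised a small barrier. The forecaster judged nickel in this state a fairly strong acceptor, and it reasoned that the contact was already well stretched and that the bulky phosphine kept the metal at low coordination. Chloride, a weak donor, seemed a favourable partner for the arriving hydride. The aryl group on C1 was thought to help the growing alkene through conjugation and to ease the breaking of C1-H1, while its electron-poor ring made the alkene a better acceptor from the metal. It expected the amide hydrogen on that ring to add a minor contact with chloride at most. The hydride-alkene form was placed slightly uphill, as a carbon-hydrogen bond and a metal-carbon sigma bond were traded for weaker ones. The saddle point was judged late, with Ni6-H1 only a little longer than its final hydride length.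

What did the calculation find? All three points were computed with paired spins, as a singlet. OrbMol v2 was fitted to ωB97M-V/def2-TZVPD; a small network taught at that level on similar steps corrected the electronic energies. Electronic energies include no zero-point energy, while a hydrogen moves in this step. Barriers are counted from the starting minimum, as gas-phase electronic energy, unless said otherwise. The step has to cross a 2.6 kcal/mol barrier in electronic energy. The path was traced from a single starting conformer. The second minimum sits 1.2 kcal/mol above the first in electronic energy. One barrier of the step, forward or back, lies near the method's error. You then meet a barrier of 2.1 kcal/mol in free energy (298 K, one atmosphere, low modes treated after Grimme). In free energy at 298 K, end minus start is 0.3 kcal/mol. The thermal terms stem from the potential without the correction.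

Where do the atoms go along the way? Follow the travelling hydrogen first. In the first minimum Ni6-H1 is 1.60 Å, at the saddle point 1.44 Å, in the second minimum 1.44 Å. In the first minimum C1-H1 comes to 1.23 Å. No length is given for C1-H1 at the saddle point, where the method is less certain. Now turn to the carbons that become the alkene. Ni6-C1 is 2.10 Å in the first minimum. In the first minimum Ni6-C5 is 1.88 Å, at the saddle point 2.01 Å. At the transition state C5-C1 is 1.39 Å; it is 1.47 Å in the first minimum and 1.36 Å in the second minimum. Finally, look at the ligands. At the transition state Ni6-P2 is 2.20 Å; it is 2.27 Å in the first minimum and 2.15 Å in the second minimum. Ni6-Cl3 passes from 2.17 Å in the first minimum to 2.22 Å at the saddle point and to 2.24 Å in the second minimum.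

How did the forecast fare? The forecast of 5.0 kcal/mol for the barrier in electronic energy turned out 2.4 kcal/mol too high. The forecast of 3.0 kcal/mol for the end minus the start in electronic energy turned out 1.8 kcal/mol too high. On Ni6-H1 at the saddle the forecaster offered 1.47 Å, which is 0.03 Å too long.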